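Note to self on this one. What the forecaster could see: the structures, the bonds that change, the level and the medium. What it could not see: any number from the calculation.

The step as drawn: `COC(=O)[N:7]=[N+:4]=[N-:1].CCC/[CH:8]=[CH:5]/C>>CCC[C@@H:8]1[N:7](C(=O)OC)[N:4]=[N:1][C@H:5]1C`.

The step drawn here, read from left to right, is a 1,3-dipolar cycloaddition of an azide to an alkene.

Partner A is `COC(=O)[N:7]=[N+:4]=[N-:1]`, which bears N1, N4 and N7, and partner B is `C/[CH:5]=[CH:8]/CCC`, which bears C5 and C8.

Reading the drawing: the ester group sits on N7, the methyl group on C5 and the propyl chain on C8. N7-C8 and N1-C5 form, so a five-membered ring closes through N7, N4, N1, C5 and C8. N7-N4 drops to a single bond, and so does C8-C5.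

The forecaster reasoned that the alkyl groups on partner B would make it the nucleophilic partner. It reasoned, mistakenly, that the ester group would make N7 the more electrophilic terminus of partner A; in an azide the electrophilic end is the terminal nitrogen, here N1. On that premise, the forecaster expected the main interaction to run from the alkene pi bond to N7. It concluded that N7-C8 should be the shorter of the two forming bonds at the transition state. The forecaster thought the two alkyl groups alike enough that any difference between the forming bonds would come from partner A.

For the barrier, the forecaster thought partner B unactivated and judged that the ester group would help partner A only in part. It expected distortion of both partners to cost energy and the electrophile-nucleophile match to pay back part of that cost. The forecaster pictured both forming bonds as still long yet inside van der Waals contact and concluded that the transition state would be central.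

Now the calculation. What follows is electronic energy at ωB97M-V/def2-TZVP on geometries from B3LYP-D3(BJ)/def2-SVP in the gas phase, with each barrier counted from the complex of the two partners, wherever nothing else is named. Along the path the bonds change in one stage.

One figure for the climb is a barrier that comes to 13.2 kcal/mol in electronic energy above the separated molecules at B3LYP-D3(BJ)/def2-SVP in the gas phase. The main figure is a barrier that comes to 23.3 kcal/mol in electronic energy above the complex of the two partners at ωB97M-V/def2-TZVP//B3LYP-D3(BJ)/def2-SVP in the gas phase. The blind forecast of 22.0 kcal/mol for the barrier in electronic energy above the complex of the two partners at ωB97M-V/def2-TZVP//B3LYP-D3(BJ)/def2-SVP in the gas phase lies 1.3 kcal/mol under the calculated value and counts as a hit.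

Past the saddle point comes a reaction energy that comes to -31.0 kcal/mol in electronic energy between the minima at the two ends of the path at ωB97M-V/def2-TZVP//B3LYP-D3(BJ)/def2-SVP in the gas phase.

Next, the energy split at the saddle point. The electronic distortion energy of partner B at B3LYP-D3(BJ)/def2-SVP in the gas phase, 6.9 kcal/mol, is smaller than that of partner A, 24.1 kcal/mol. Opposite those two stands an electronic interaction energy of -17.9 kcal/mol between the two distorted partners at the transition state at B3LYP-D3(BJ)/def2-SVP in the gas phase.

On the frontier orbitals, the gap from the HOMO of partner A to the LUMO of partner B at B3LYP-D3(BJ)/def2-SVP, 8.8 eV, is larger than the gap from the HOMO of partner B to the LUMO of partner A at B3LYP-D3(BJ)/def2-SVP, 5.1 eV.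

Bond lengths now. The optimised structure has an N7-C8 distance of 2.21 Å at the transition state. The forecast of 2.15 Å for N7-C8 is 0.06 Å shorter than the calculated value and counts as a hit.

The other forming bond shows an N1-C5 distance of 2.16 Å. The forecast of 2.35 Å for N1-C5 is 0.19 Å longer than the calculated value. The guess that N7-C8 would be the shorter forming bond does not hold: N1-C5 is slightly shorter.

For reference, the finished ring has an N7-C8 distance of 1.47 Å at the product end of the path and an N1-C5 distance of 1.49 Å.

How far along is the saddle point? Bond orders are Wiberg bond orders in the IAO basis and charges are IAO charges, at B3LYP-D3(BJ)/def2-SVP. The forming bonds show an N7-C8 bond order of 0.27 at the transition state and an N1-C5 bond order of 0.34. The bonds already present in the partners show an N7-N4 bond order of 1.34, a C8-C5 bond order of 1.54 and an N4-N1 bond order of 2.14.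

On charge, partner A has taken up 0.16 e of charge at the transition state, and partner B has given up 0.16 e of charge at the transition state.

Progress per bond: N7-C8 has covered 28% of the way to its product bond order at the transition state, and N1-C5 has covered 35% of the way to its product bond order. Across the pair, on average the two forming bonds stand at 32% of their change in bond order, and the calculation gives a synchronicity of 0.90 at the transition state.

The blind forecast that the transition state would be central does not hold: the saddle point is early.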